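`CC[C:5](C)=[N+:8]=[N-:4].CCOC[C:1]#[CH:7]`

Let us begin at the whiteboard with the ring of five atoms in which the bonds change: C5, N8, N4, C1 and C7, in that order around the ring. These five atoms come from two molecules: C5, N8 and N4 from one, C1 and C7 from the other. We write the reaction out with its labels: `CC[C:5](C)=[N+:8]=[N-:4].CCOC[C:1]#[CH:7]>>CCOC[C:1]1=[CH:7][C@@:5](C)(CC)[N:8]=[N:4]1`.

As drawn, from left to right, this step is a 1,3-dipolar cycloaddition of a diazo compound to an alkyne.

On the left we have `CC[C:5](C)=[N+:8]=[N-:4]`. C5 carries a methyl group and an ethyl group and is drawn double to N8. N8 bears the positive formal charge, and N4, at the end of the chain of three atoms, bears the negative one. Its partner is `CCOC[C:1]#[CH:7]`. C1 and C7 are joined by a triple bond; C7 carries a hydrogen, and C1 carries the ethoxymethyl group.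

On the right stands `CCOC[C:1]1=[CH:7][C@@:5](C)(CC)[N:8]=[N:4]1`. Two new bonds are drawn, C5-C7 and N4-C1, and these close the ring. Around that ring, C7 now lies between C1 and C5, and N4 between N8 and C1. C5-N8 drops to a single bond. C7-C1 is drawn triple on the left and double on the right. The ethoxymethyl group stays on C1, and the methyl and ethyl groups stay on C5.

We now leave the drawing and follow the computed path from the reactant end to the product end. For the energies, unless something else is named, an energy here is an electronic energy at B3LYP-D3(BJ)/def2-SVP in the gas phase and a barrier is counted from the complex of the two partners. For the bonds, by bond order is meant the Wiberg bond order in the IAO basis, by charge the IAO charge. The path has a single stage.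

Where does the transition state lie? The transition state lies at 29% of the stretch of the path in which the bonds change. We look at C5-C7 and N4-C1 at that saddle point: once 29% of the stretch of the path in which the bonds change lies behind, the electronic energy at B3LYP-D3(BJ)/def2-SVP in the gas phase has come to 12.6 kcal/mol above the complex of the two partners; C5-C7 measures 2.23 Å (bond order 0.29), N4-C1 measures 2.40 Å (0.21).

How high is the climb to that point? The calculation gives a 12.6 kcal/mol barrier in electronic energy above the complex of the two partners at B3LYP-D3(BJ)/def2-SVP in the gas phase. Beside it stands a 14.0 kcal/mol barrier in electronic energy above the complex of the two partners at ωB97M-V/def2-TZVP//B3LYP-D3(BJ)/def2-SVP in the gas phase.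

How far have the two forming bonds come at the transition state? The two forming bonds have made 24% of their change in bond order at the transition state, on average: by that measure (under 40% early, over 60% late) it is early; where it lies on the way, in per cent of the stretch, is another measure.

Now we move on along the path and keep our eyes on the same two pairs of atoms, C5 with C7 and N4 with C1. Where do C5-C7 and N4-C1 stand near the close of the stretch? Once 97% of the stretch of the path in which the bonds change lies behind, the electronic energy at B3LYP-D3(BJ)/def2-SVP in the gas phase has come to 38.2 kcal/mol below the complex of the two partners; C5-C7 measures 1.54 Å (bond order 0.98), N4-C1 measures 1.58 Å (0.96).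

From the point at 97% of that stretch the energy has 14.0 kcal/mol yet to fall to the minimum at the product end of the path. The step comes with a -52.2 kcal/mol reaction energy in electronic energy between the minima at the two ends of the path at B3LYP-D3(BJ)/def2-SVP in the gas phase.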